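The bonds to be made and broken can be read off the drawing by their atom labels: `[H]/[N:7]=[C:3](\C)N(N)[CH2:6][CH2:4][OH:1]>>C[C:3]1([NH2:7])N(N)[CH2:6]1.[O:1]=[CH2:4]`. This step is classed by the bonds that change in it: a carbon-carbon bond forms, a hydrogen-nitrogen bond forms, a carbon-carbon bond breaks, a hydrogen-oxygen bond breaks, a carbon-oxygen single bond becomes a double bond and a carbon-nitrogen double bond becomes a single bond; the other members are steps that start from one molecule, taken from a public data set and computed anew, that share this pattern. Membership goes by the changing bonds and by which of them share an atom, not by what else the molecule bears; the largest member has 10 non-hydrogen atoms.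

As a chemist I start with what is on the page. One open-chain molecule goes in and two molecules come out. In the starting material, C3 carries a methyl group, a double bond to N7 and a single bond to a nitrogen that bears an amino group. N7 has one hydrogen. The nitrogen that bears the amino group also holds a two-carbon chain: the methylene carbon C6 is attached to it, C4 is the next carbon along, and C4 bears the hydroxyl oxygen O1 with its hydrogen H1.

Two new bonds are needed: C6-C3 forms and N7-H1 forms. Two bonds have to go: C6-C4 breaks and O1-H1 breaks. C4-O1 rises to a double bond, and C3-N7 drops to a single bond. At the saddle point C3, N7, H1, O1, C4 and C6 form a ring of six atoms.

The main product, `C[C:3]1([NH2:7])[CH2:6]N1N`, has a new three-membered ring of C3, C6 and the nitrogen with the amino group, and C3 now bears the methyl group and an amino group made from N7. The other product, `C=O`, is formaldehyde.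

One level throughout, B3LYP-D3(BJ)/def2-SVP, gas phase, geometries and harmonic frequencies included; in this class one molecule passes through the saddle point; each barrier is taken from the minimum at the reactant end of the path. At absolute zero the vibrations still hold energy, the zero-point energy; its change up to the saddle point corrects the electronic barrier. For this step the calculation gives 69.5 kcal/mol in electronic energy and 65.5 kcal/mol with zero-point energy: its correction is -4.0 kcal/mol. 30 steps counted for the class: a median correction of -3.0 kcal/mol, four in five between -4.1 kcal/mol and -2.1 kcal/mol; this step's correction lies inside that range. To estimate a further step of this class, take 3.0 kcal/mol off its electronic barrier and expect to be within 1.1 kcal/mol, as for at least four in five counted steps. Applied here the rule yields 66.5 kcal/mol, the calculation 65.5 kcal/mol; that leaves 1.0 kcal/mol, which is inside the margin.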